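A: The problem: `C[C:9]1=[CH:4][CH2:8][CH2:2][CH2:5][C:1]1=O>>[CH2:5]=[CH2:2].C[C:9](=[C:1]=O)[CH:4]=[CH2:8]` shows a methyl cyclohexenone that gives ethene and a vinyl ketene. How high is the barrier above the reactant, and is the transition state early or late? The convention for the answer comes next.

Bond orders (Wiberg, IAO basis) and IAO charges are ours, at B3LYP-D3(BJ)/def2-SVP on the geometries of the RGD1 data set. The saddle point and the energies are that set's own: electronic energies at B3LYP-D3/TZVP in the gas phase, each side as the set optimised it, each molecule on its own. The set assigned the saddle point to this reaction with a trained classifier, and it reports no path followed from it at a DFT level.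

B: Read the structures for me. Which bonds change?

A: The reactant `C[C:9]1=[CH:4][CH2:8][CH2:2][CH2:5][C:1]1=O` is a six-membered ring. C5-C1 breaks and C2-C8 breaks, which releases C5 and C2 as `[CH2:5]=[CH2:2]`. C5-C2 rises to a double bond. In the other fragment, `[CH2:8]=[CH:4][C:9](C)=[C:1]=O`, C8-C4 rises to a double bond, C9-C4 drops to a single bond, and C1-C9 rises to a double bond.

B: So the reacting atoms are the ring carbons themselves, a ring of six atoms at the transition state. The two breaking bonds differ: C5-C1 ends on the carbonyl carbon, C2-C8 on a methylene carbon. Which of them has come further at the saddle point?

A: On the shares of change: C5-C1 has made 65% of its change in bond order at the transition state, and C2-C8 has made 67% of its change in bond order. In the calculation, C2-C8 and C5-C1 are about equally far along at the transition state.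

B: And how long are the two gaps?

A: The optimised structure has 2.19 Å for C5-C1 and 2.31 Å for C2-C8 at the transition state.

B: Where does that place the saddle point between the two sides?

A: On average the two breaking bonds stand at 66% of their change in bond order, and the transition state is late.

B: Two single bonds are given up and the ring opens into two molecules. What does the energy balance look like?

A: Computed for the step is a 48.2 kcal/mol reaction energy.

B: Then how high is the climb?

A: The calculation finds a 69.6 kcal/mol barrier above the reactant.

B: And the way back, ethene adding to the vinyl ketene?

A: That direction has a reverse barrier of 21.4 kcal/mol above the separate products.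

In short: a barrier of 69.6 kcal/mol above the reactant at B3LYP-D3/TZVP; a late transition state.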